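Which groups sit on the reacting atoms, and what can be trusted before any energy is known? The drawing comes first: `COC(=O)[c:4]1[n:9][n:8][n:5](-c2cc(F)cc(F)c2)[n:1]1>>COC(=O)[C:4]#[N+:1][N-:5]c1cc(F)cc(F)c1.[N:9]#[N:8]`. The reactant holds a five-membered ring of one carbon and four nitrogens. The methyl ester group stands on C4 and the difluorophenyl group on N5, while N1, N8 and N9 bear no substituent. N1 lies between C4 and N5. As drawn, C4-N9 and N5-N8 break, and N8 and N9 leave as dinitrogen. As drawn, from left to right, this step is a loss of dinitrogen from a 2,5-disubstituted tetrazole to a nitrile imine.

What should such a step cost? The forecaster reasoned that the two substituents would make the fragmentation easier than for a bare tetrazole. It reasoned that the ring would still resist because it starts aromatic and two sigma bonds would have to break to gain two triple bonds. The forecaster expected the formation of dinitrogen to drive the step forward. It reasoned that the reactive dipole and the lost ring stabilisation would cost more, and it judged that the step would end uphill in electronic energy.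

What has to be fixed before a height means anything? Unless something else is named, an energy here is an electronic energy at ωB97M-V/def2-TZVP on geometries from B3LYP-D3(BJ)/def2-SVP in the gas phase, and a barrier is counted from the reactant at its lowest located minimum. For the climb to the saddle point, the calculation gives a barrier of 42.9 kcal/mol in electronic energy above the reactant at its lowest located minimum at ωB97M-V/def2-TZVP//B3LYP-D3(BJ)/def2-SVP in the gas phase. As for that height, the blind forecast of 37.0 kcal/mol for the barrier in electronic energy above the reactant at its lowest located minimum at ωB97M-V/def2-TZVP//B3LYP-D3(BJ)/def2-SVP in the gas phase came out 5.9 kcal/mol too low.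

Is the bare electronic figure the one to quote? The next kind of energy brings a barrier of 39.1 kcal/mol in electronic energy with zero-point energy above the reactant at its lowest located minimum at ωB97M-V/def2-TZVP//B3LYP-D3(BJ)/def2-SVP in the gas phase. Thermal terms then yield a barrier of 40.0 kcal/mol in enthalpy above the reactant at its lowest located minimum at ωB97M-V/def2-TZVP//B3LYP-D3(BJ)/def2-SVP in the gas phase. The step to free energy shows a barrier of 37.7 kcal/mol in free energy (harmonic, 1 atm) above the reactant at its lowest located minimum at ωB97M-V/def2-TZVP//B3LYP-D3(BJ)/def2-SVP in the gas phase.

The treatment of low modes after Grimme gives each vibration an entropy between that of a harmonic oscillator and that of a free rotor, closer to the rotor the softer the vibration, while zero-point energy and enthalpy stay harmonic. This treatment brings a barrier of 38.2 kcal/mol in free energy (low modes after Grimme, 1 atm) above the reactant at its lowest located minimum at ωB97M-V/def2-TZVP//B3LYP-D3(BJ)/def2-SVP in the gas phase. What of the standard state? The harmonic treatment then gives a barrier of 37.7 kcal/mol in free energy (harmonic, 1 M) above the reactant at its lowest located minimum at ωB97M-V/def2-TZVP//B3LYP-D3(BJ)/def2-SVP in the gas phase. The low-mode treatment stands at a barrier of 38.2 kcal/mol in free energy (low modes after Grimme, 1 M) above the reactant at its lowest located minimum at ωB97M-V/def2-TZVP//B3LYP-D3(BJ)/def2-SVP in the gas phase.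

How far does the figure depend on the level? Keeping the structures of the saddle point and of the minima on both sides as B3LYP-D3(BJ)/def2-SVP gave them, the barrier in electronic energy above the reactant at its lowest located minimum in the gas phase is 34.3 kcal/mol at B3LYP-D3(BJ)/def2-SVP, 35.0 kcal/mol at B3LYP-D3(BJ)/6-31G(d), 41.1 kcal/mol at M06-2X/def2-TZVP, 45.5 kcal/mol at ωB97X-D/def2-SVP and 42.9 kcal/mol at ωB97M-V/def2-TZVP. One at a time, set against B3LYP-D3(BJ)/def2-SVP, B3LYP-D3(BJ)/6-31G(d)//B3LYP-D3(BJ)/def2-SVP moves the barrier, counted from the reactant at its lowest located minimum, by 0.7 kcal/mol, which counts as about the same, both in electronic energy in the gas phase. Next, set against B3LYP-D3(BJ)/def2-SVP, M06-2X/def2-TZVP//B3LYP-D3(BJ)/def2-SVP raises the barrier, counted from the reactant at its lowest located minimum, by 6.8 kcal/mol, both in electronic energy in the gas phase. Finally, set against B3LYP-D3(BJ)/def2-SVP, ωB97X-D/def2-SVP//B3LYP-D3(BJ)/def2-SVP raises the barrier, counted from the reactant at its lowest located minimum, by 11.2 kcal/mol, both in electronic energy in the gas phase.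

Where does the step lead? The path ends at a reaction energy of 16.0 kcal/mol in electronic energy between the minima at the two ends of the path at ωB97M-V/def2-TZVP//B3LYP-D3(BJ)/def2-SVP in the gas phase. Its minima also carry a reaction energy of 13.3 kcal/mol in electronic energy between the minima at the two ends of the path at B3LYP-D3(BJ)/def2-SVP in the gas phase. The products show a reaction energy of 18.4 kcal/mol in electronic energy between the separate, relaxed molecules of the two sides at ωB97M-V/def2-TZVP//B3LYP-D3(BJ)/def2-SVP in the gas phase. The blind forecast of 12.0 kcal/mol for the reaction energy in electronic energy between the separate, relaxed molecules of the two sides at ωB97M-V/def2-TZVP//B3LYP-D3(BJ)/def2-SVP in the gas phase came out 6.4 kcal/mol too low.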